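Let us start with what stands on the board. One partner is `[CH:2]#[N+:7][CH2-:9]`: a three-atom chain with a terminal carbon C2 that carries one hydrogen, a central nitrogen N7 drawn with a positive formal charge, and a methylene end C9 drawn with a negative one. The other is `C[C:8](C(F)(F)F)=[CH2:5]`: an alkene whose C5 is an unsubstituted methylene, while C8 carries both a methyl group and a trifluoromethyl group. In the product `C[C@:8]1(C(F)(F)F)[CH2:9][N:7]=[CH:2][CH2:5]1` the chain and the alkene have joined. C2-C5 forms and C9-C8 forms, so a five-membered ring closes, and the carbon with the two substituents becomes a stereocentre next to the former methylene end. The alkene bond C5-C8 drops to a single bond, and the triple bond C2-N7 drops to a double bond.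

So we have a single saddle point between two separated molecules and a ring. How high does it lie? And how many different numbers can we honestly write under the words "the barrier"?

We fix a convention before anything else: unless something else is named, an energy here is an electronic energy at ωB97M-V/def2-TZVP on geometries from B3LYP-D3(BJ)/def2-SVP in the gas phase, and a barrier is counted from the separated molecules. With that, the saddle point shows a barrier in electronic energy above the separated molecules at ωB97M-V/def2-TZVP//B3LYP-D3(BJ)/def2-SVP in the gas phase that comes to 5.0 kcal/mol.

Now we walk through the kinds of energy. With the vibrational ground state included, we get a barrier in electronic energy with zero-point energy above the separated molecules at ωB97M-V/def2-TZVP//B3LYP-D3(BJ)/def2-SVP in the gas phase that comes to 6.3 kcal/mol. The enthalpy of activation is the difference in enthalpy between the saddle point and the starting molecules, thermal contributions included. Here the computed value is a barrier in enthalpy above the separated molecules at ωB97M-V/def2-TZVP//B3LYP-D3(BJ)/def2-SVP in the gas phase that comes to 5.7 kcal/mol. The next kind on the board is a barrier in free energy (harmonic, 1 atm) above the separated molecules at ωB97M-V/def2-TZVP//B3LYP-D3(BJ)/def2-SVP in the gas phase that comes to 18.4 kcal/mol. What does the treatment of the low modes do to this? We write down a barrier in free energy (low modes after Grimme, 1 atm) above the separated molecules at ωB97M-V/def2-TZVP//B3LYP-D3(BJ)/def2-SVP in the gas phase that comes to 18.5 kcal/mol. Changing the standard state as well leaves a barrier in free energy (low modes after Grimme, 1 M) above the separated molecules at ωB97M-V/def2-TZVP//B3LYP-D3(BJ)/def2-SVP in the gas phase that comes to 16.7 kcal/mol.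

What do other levels give for the same geometries? Side by side, on the geometries optimised at B3LYP-D3(BJ)/def2-SVP, the saddle point's and those of the minima on both sides, the barrier in electronic energy above the separated molecules in the gas phase comes to 2.0 kcal/mol at B3LYP-D3(BJ)/def2-SVP, 3.1 kcal/mol at PBE0-D3(BJ)/def2-TZVP, 4.8 kcal/mol at ωB97X-D/6-311+G(d,p), 4.1 kcal/mol at ωB97X-D/def2-SVP and 5.0 kcal/mol at ωB97M-V/def2-TZVP. Against the geometry's own level, set against B3LYP-D3(BJ)/def2-SVP, PBE0-D3(BJ)/def2-TZVP//B3LYP-D3(BJ)/def2-SVP raises the barrier, counted from the separated molecules, by 1.1 kcal/mol, both in electronic energy in the gas phase. Likewise, set against B3LYP-D3(BJ)/def2-SVP, ωB97X-D/def2-SVP//B3LYP-D3(BJ)/def2-SVP raises the barrier, counted from the separated molecules, by 2.1 kcal/mol, both in electronic energy in the gas phase, and set against B3LYP-D3(BJ)/def2-SVP, ωB97X-D/6-311+G(d,p)//B3LYP-D3(BJ)/def2-SVP raises the barrier, counted from the separated molecules, by 2.8 kcal/mol, both in electronic energy in the gas phase.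

The medium comes at the end. For acetonitrile, going from the gas phase to a conductor-like polarizable continuum model of acetonitrile at B3LYP-D3(BJ)/def2-SVP, in electronic energy, raises the barrier, counted from the separated molecules, by 1.6 kcal/mol, while going from the gas phase to the SMD (solvation model based on density) continuum model of acetonitrile at B3LYP-D3(BJ)/def2-SVP, in electronic energy, moves the barrier, counted from the separated molecules, by 1.0 kcal/mol, which counts as about the same. For toluene, going from the gas phase to a conductor-like polarizable continuum model of toluene at B3LYP-D3(BJ)/def2-SVP, in electronic energy, moves the barrier, counted from the separated molecules, by 0.9 kcal/mol, which counts as about the same, and going from the gas phase to the SMD (solvation model based on density) continuum model of toluene at B3LYP-D3(BJ)/def2-SVP, in electronic energy, moves the barrier, counted from the separated molecules, by 0.4 kcal/mol, which counts as about the same.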